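Let us start with what stands on the board. One molecule is `Cl[C:2]#[N+:5][O-:9]`: a chlorine sits on C2, C2 is drawn with a triple bond to N5, and N5 carries a formal positive charge next to the formal negative charge on O9. The other molecule is `CC/[CH:8]=[CH:1]/[N+](=O)[O-]`: C1 bears the nitro group, C8 bears the ethyl group, and the two carbons share a double bond. The product is `CC[C@H:8]1[O:9][N:5]=[C:2](Cl)[C@@H:1]1[N+](=O)[O-]`.

Reading from one side to the other, C2-C1 forms and O9-C8 forms. C2-N5 drops to a double bond, and C1-C8 drops to a single bond. At the saddle point the reacting atoms C1, C2, N5, O9 and C8 form a ring of five atoms. In the product the chlorine is still on C2, the nitro group still on C1 and the ethyl group still on C8.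

We located the saddle point and the minima on both sides at B3LYP-D3(BJ)/def2-SVP in the gas phase; the other levels we have are single points on those geometries. Before any energy goes on the board we fix the convention: what follows is electronic energy at B3LYP-D3(BJ)/def2-SVP in the gas phase wherever nothing else is named, with each barrier counted from the separated molecules.

Now the questions. How high is the barrier of this step? What does the dispersion term contribute to that number? And how much does the number change when we go to the other functional with its own basis set?

We take the shifts before the barriers. For the dispersion term we note that at B3LYP-D3(BJ)/def2-SVP, in electronic energy, the D3(BJ) dispersion term lowers the barrier, counted from the separated molecules, by 6.7 kcal/mol. For the second change of level, the calculation finds that in electronic energy in the gas phase, the change from B3LYP-D3(BJ)/def2-SVP to ωB97X-D/6-311+G(d,p)//B3LYP-D3(BJ)/def2-SVP raises the barrier, counted from the separated molecules, by 4.6 kcal/mol.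

That leaves the barriers themselves, which we write side by side for this one saddle point: with the saddle point and the minima on both sides kept as optimised at B3LYP-D3(BJ)/def2-SVP, the barrier in electronic energy above the separated molecules in the gas phase comes to 3.7 kcal/mol at B3LYP-D3(BJ)/def2-SVP, 10.4 kcal/mol at B3LYP/def2-SVP and 8.3 kcal/mol at ωB97X-D/6-311+G(d,p).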